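`C[C:8](=[C:4](\C)N)/[CH:7]=[CH:2]/N`

One bond has to be made in this reaction, C4-C2, and none is broken outright. The reactant is the open chain `C[C:8](=[C:4](\C)N)/[CH:7]=[CH:2]/N`, in which C4 and C2 are the two ends of a run of four carbon atoms: C4 is doubly bonded to C8, C8 is singly bonded to C7, and C7 is doubly bonded to C2. C4 carries a methyl group and an amino group, C8 a methyl group, and C2 an amino group. The product is `C[C:8]1=[CH:7][CH:2](N)[C:4]1(C)N`, a ring of four carbon atoms. As the structures are drawn, C4-C2 forms, C4-C8 drops to a single bond, C8-C7 rises to a double bond, and C7-C2 drops to a single bond. The whole change is written `C[C:8](=[C:4](\C)N)/[CH:7]=[CH:2]/N>>C[C:8]1=[CH:7][CH:2](N)[C:4]1(C)N`. The four reacting atoms are also the four atoms of the ring at the transition state, so every atom of that ring takes part in two of the changing bonds.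

The drawn structures leave several things open. How long is the distance between the two chain ends at successive places along the path, and how much bonding does it carry there? Where on the path does the transition state lie? Do the four bond changes occur in a single sweep or in separate phases? How high is the climb?

Two conventions are needed for what comes next. For the bonding measures, the bond orders are of Wiberg's kind, in the IAO basis and the charges are IAO charges. For the energies, energies are given in electronic energy at B3LYP-D3(BJ)/def2-SVP in the gas phase, unless something else is named, and a barrier is counted from the minimum at the reactant end of the path.

The path is taken from the reactant end, and the thing to look at is the gap between the two terminal carbons, each with its amino group. The calculation gives that at 25% of the stretch of the path in which the bonds change the electronic energy at B3LYP-D3(BJ)/def2-SVP in the gas phase is 28.3 kcal/mol above the minimum at the reactant end of the path, with C4-C2 at 2.55 Å (bond order 0.13).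

The next matter is the place of the saddle point. According to the calculation, the transition state lies at 63% of the stretch of the path in which the bonds change, and judged by how far the bond changes have come, the transition state is central. For the new bond itself, C4-C2 reaches half of its change at 64% of the stretch of the path in which the bonds change. As to the manner of the bond changes, along the path the bonds change in one stage.

The height of the climb can now be stated. For the closure of the ring the calculation gives a 39.3 kcal/mol barrier in electronic energy above the minimum at the reactant end of the path at B3LYP-D3(BJ)/def2-SVP in the gas phase. A single-point energy on the same geometries gives a 40.3 kcal/mol barrier in electronic energy above the minimum at the reactant end of the path at ωB97M-V/def2-TZVP//B3LYP-D3(BJ)/def2-SVP in the gas phase.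

What remains is the product end of the stretch, where the same pair of atoms is to be inspected again, now as neighbours in the ring. There the calculation gives that at 100% of the stretch of the path in which the bonds change the electronic energy at B3LYP-D3(BJ)/def2-SVP in the gas phase is 23.2 kcal/mol above the minimum at the reactant end of the path, with C4-C2 at 1.68 Å (bond order 0.86).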